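The forecaster saw the two drawn reactants, the drawn product, the list of bonds that change and the shape of the transition state; it saw no energy, no length and no bond order. The reaction is `F/[CH:3]=[CH:7]/[CH:1]=[CH2:9].N#CCOC(=O)[CH:4]=[CH2:6]>>N#CCOC(=O)[C@H:4]1[CH2:9][CH:1]=[CH:7][C@@H:3](F)[CH2:6]1`. As to the names used below, partner A is `[CH2:9]=[CH:1]/[CH:7]=[CH:3]/F`, which bears C1, C3, C7 and C9, and partner B is `[CH2:6]=[CH:4]C(=O)OCC#N`, which bears C4 and C6. In partner A the four labelled carbons make a chain, C9 to C1 to C7 to C3, with fluorine on C3 and a bare methylene end at C9. In partner B the ester group stands on C4, and C6 is a methylene end. The drawn product is a six-membered ring. Two bonds form, C9-C4 and C3-C6. C1-C7 rises to a double bond, while C9-C1, C7-C3 and C4-C6 each drop to a single bond. The reacting atoms form a ring of six atoms at the transition state, which is endo and has the ester carbonyl group s-cis to the C4-C6 double bond.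

From the structures alone, the forecaster reasoned that the two new bonds should be unequal at the saddle point. It reasoned that C9 would be the best donor end of partner A. The forecaster thought that fluorine would leave C3 poorer in electrons and encumbered. The forecaster concluded that C9-C4 would be the shorter of the two forming bonds, and that C3-C6 would be the longer one. For the barrier, the forecaster judged that fluorine would deactivate partner A by induction, and that the cyanomethyl ester would activate partner B only to a middling degree. It therefore expected a barrier somewhat above that of an unsubstituted diene with an acrylate. The forecaster pictured the forming bonds as still stretched against their product lengths, and the transition state was guessed to be early.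

The geometry comes first. The optimised saddle point has C9-C4 at 2.44 Å at the transition state, against C9-C4 at 1.56 Å at the product end of the path. On this distance, the blind forecast of 2.12 Å for C9-C4 at the transition state came out 0.32 Å too short. The other new bond appears as C3-C6 at 2.09 Å, and the ring closes with C3-C6 at 1.54 Å at the product end of the path. The blind forecast of 2.50 Å for C3-C6 at the transition state came out 0.41 Å too long. The vibration that carries the system over the saddle point has a single imaginary frequency of 459i cm-1, and of the stretching of the two forming bonds in the imaginary mode, C3-C6 makes up 63%.

How far the bonding has come is a question for the bond orders; charges are IAO charges and bond orders are Wiberg bond orders in the IAO basis, at B3LYP-D3(BJ)/def2-SVP. In the calculation, C9-C4 stands at 26% of its change in bond order at the transition state, and C3-C6 stands at 43% of its change in bond order. Among the bonds of the two partners that change their order, the saddle point shows a C1-C7 bond order of 1.37, a C9-C1 bond order of 1.55 and a C7-C3 bond order of 1.41. On average the two forming bonds stand at 34% of their change in bond order. Regarding the place of the saddle point along the change, the blind forecast that the transition state would be early holds: the transition state is early. Charge has also moved between the molecules: partner A has given up 0.13 e of charge at the transition state.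

The energies remain, and energies are given in electronic energy with zero-point energy at ωB97M-V/def2-TZVP//B3LYP-D3(BJ)/def2-SVP in the gas phase, unless something else is named, and a barrier is counted from the separated molecules. A split of the climb into its parts is available: the 19.5 kcal/mol of electronic energy to distort partner A, the 9.1 kcal/mol of electronic energy to distort partner B and the electronic interaction energy of -21.0 kcal/mol between them add up to the barrier of 7.6 kcal/mol in electronic energy above the separated molecules at B3LYP-D3(BJ)/def2-SVP in the gas phase. The ring closure ends with a reaction energy of -42.3 kcal/mol in electronic energy with zero-point energy between the separate, relaxed molecules of the two sides at ωB97M-V/def2-TZVP//B3LYP-D3(BJ)/def2-SVP in the gas phase. The computed climb is a barrier in electronic energy with zero-point energy above the separated molecules at ωB97M-V/def2-TZVP//B3LYP-D3(BJ)/def2-SVP in the gas phase that comes to 16.5 kcal/mol. Set against this value, the blind forecast of 20.5 kcal/mol for the barrier in electronic energy with zero-point energy above the separated molecules at ωB97M-V/def2-TZVP//B3LYP-D3(BJ)/def2-SVP in the gas phase came out 4.0 kcal/mol too high.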